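In `C[C:3](=[O:9])[C@H:1](C1CCC1)[SiH3:8]>>C/[C:3]([O:9][SiH3:8])=[CH:1]/C1CCC1`, the carbon C3 carries a methyl group and the carbonyl oxygen O9, and its neighbour C1 carries a silyl group, a cyclobutyl ring and one hydrogen. The step drawn here, read from left to right, is a 1,3-shift of a silyl group from carbon to oxygen. The reactant is a ketone with silicon on the carbon next to the carbonyl group, and C1 is its one stereocentre. The product is a silyl enol ether. On the product side the Si8-O9 bond is new, and the Si8-C1 bond is gone. C1-C3 rises to a double bond, and C3-O9 drops to a single bond. Beyond C3, the product's C1 carries the cyclobutyl ring and one hydrogen, and O9 links C3 to Si8. The double bond is drawn with the methyl group trans to the cyclobutyl ring, which puts O9 cis to that ring. The comparison is of electronic energies in the gas phase; reaction energies are differences between the reactant and the product, each at its lowest located minimum; the geometries come from B3LYP-D3(BJ)/def2-SVP and stay the same at both levels. The reaction energy of this step is -5.6 kcal/mol at B3LYP-D3(BJ)/def2-SVP, -7.8 kcal/mol at ωB97M-V/def2-TZVP: the reaction energy shifts by -2.2 kcal/mol. In this class, with 203 steps counted, the median shift is -1.8 kcal/mol and eight of ten fall between -2.6 kcal/mol and -0.4 kcal/mol; this step is among those counted and lies inside that span. As to a further step of the class, the reaction energy at ωB97M-V/def2-TZVP is estimated as the one at B3LYP-D3(BJ)/def2-SVP less 1.8 kcal/mol, usually to within 1.4 kcal/mol, that span's farthest reach from its median; what the margin covers is the shift's spread among the counted steps, not the error of either level. On this step: -5.6 kcal/mol less 1.8 kcal/mol gives -7.4 kcal/mol; the value computed at ωB97M-V/def2-TZVP is -7.8 kcal/mol, 0.4 kcal/mol away, inside the margin.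

How often such an estimate holds was counted on some computed cases of the class; for further cases it may hold less often.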